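I start with the ring of six reacting atoms. Four of them come from the diene `C[C:5]([CH:9]=[CH2:3])=[CH2:4]`: C3, C9, C5 and C4, with the methyl group on C5. Two come from the aldehyde `FC(F)[CH:8]=[O:1]`: C8, which bears the difluoromethyl group, and O1.

I draw one connection in full: `C[C:5]([CH:9]=[CH2:3])=[CH2:4].FC(F)[CH:8]=[O:1]>>C[C:5]1=[CH:9][CH2:3][O:1][C@H:8](C(F)F)[CH2:4]1`. In it C4-C8 forms and C3-O1 forms. C5-C9 rises to a double bond. C4-C5 drops to a single bond. C9-C3 drops to a single bond. C8-O1 drops to a single bond.

The other connection swaps the ends of the diene: `C[C:5]([CH:9]=[CH2:3])=[CH2:4].FC(F)[CH:8]=[O:1]>>C[C:5]1=[CH:9][CH2:3][C@H:8](C(F)F)[O:1][CH2:4]1`. There C3-C8 forms and C4-O1 forms. I keep the two products apart by name: `CC1=CCO[C@H](C(F)F)C1` is the meta product and `CC1=CC[C@H](C(F)F)OC1` is the para product. Each connection has an endo and an exo transition state, named by the difluoromethyl group. I now have four paths: endo meta, exo para, exo meta and endo para. The starting molecules are the same for all four.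

I need a convention for the bonds and atoms. Bond orders are Wiberg bond orders in the IAO basis and charges are IAO charges, at B3LYP-D3(BJ)/def2-SVP. Now my questions. How high is each barrier? Do the two meta paths stand apart? Which new bond has come further in each transition state? I take them in turn and commit to each answer as it comes.

I take the endo meta path. On average the two forming bonds stand at 38% of their change in bond order at the transition state of the endo meta path. At that point the ends of the diene carry -0.29 e on C4 and -0.14 e on C3. The two aldehyde atoms carry 0.14 e on C8 and -0.45 e on O1.

Now the exo para path. On average the two forming bonds stand at 39% of their change in bond order at the transition state of the exo para path. Here the ends of the diene hold -0.29 e on C3 and -0.14 e on C4. The two aldehyde atoms hold 0.12 e on C8 and -0.44 e on O1.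

On to the exo meta path. On average the two forming bonds stand at 38% of their change in bond order at the transition state of the exo meta path. I read -0.30 e on C4 and -0.13 e on C3 for the ends of the diene. For the aldehyde atoms I read 0.13 e on C8 and -0.45 e on O1.

Then the endo para path. On average the two forming bonds stand at 39% of their change in bond order at the transition state of the endo para path. The ends of the diene carry -0.28 e on C3 and -0.15 e on C4. The aldehyde atoms carry 0.13 e on C8 and -0.46 e on O1.

I have all four transition states in hand. Now the heights. Unless something else is named, an energy here is an electronic energy at ωB97M-V/def2-TZVP on geometries from B3LYP-D3(BJ)/def2-SVP in the gas phase and a barrier is counted from the separated molecules. The calculation comes to a barrier on the endo meta path of 18.1 kcal/mol in electronic energy above the separated molecules at ωB97M-V/def2-TZVP//B3LYP-D3(BJ)/def2-SVP in the gas phase. Next stands a barrier on the exo para path of 21.3 kcal/mol in electronic energy above the separated molecules at ωB97M-V/def2-TZVP//B3LYP-D3(BJ)/def2-SVP in the gas phase. Then I read a barrier on the exo meta path of 18.9 kcal/mol in electronic energy above the separated molecules at ωB97M-V/def2-TZVP//B3LYP-D3(BJ)/def2-SVP in the gas phase. The fourth entry is a barrier on the endo para path of 19.7 kcal/mol in electronic energy above the separated molecules at ωB97M-V/def2-TZVP//B3LYP-D3(BJ)/def2-SVP in the gas phase.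

I set the two meta paths side by side. The barrier in electronic energy above the separated molecules at ωB97M-V/def2-TZVP//B3LYP-D3(BJ)/def2-SVP in the gas phase of the exo meta path and that of the endo meta path lie 0.8 kcal/mol apart, which counts as about the same. The endo meta path and the exo meta path lie too close to name a winner. I commit to that and turn to the para connection. Going from the exo para path to the endo meta path lowers the barrier in electronic energy above the separated molecules at ωB97M-V/def2-TZVP//B3LYP-D3(BJ)/def2-SVP in the gas phase by 3.2 kcal/mol, from 21.3 kcal/mol to 18.1 kcal/mol. Within the endo pair, going from the endo meta path to the endo para path raises the barrier in electronic energy above the separated molecules at ωB97M-V/def2-TZVP//B3LYP-D3(BJ)/def2-SVP in the gas phase by 1.6 kcal/mol, from 18.1 kcal/mol to 19.7 kcal/mol. Across the connections, the barrier in electronic energy above the separated molecules at ωB97M-V/def2-TZVP//B3LYP-D3(BJ)/def2-SVP in the gas phase on the exo meta path, 18.9 kcal/mol, and that on the endo para path, 19.7 kcal/mol, are about the same. The highest barrier in electronic energy above the separated molecules at ωB97M-V/def2-TZVP//B3LYP-D3(BJ)/def2-SVP in the gas phase in the series is 21.3 kcal/mol, on the exo para path. Over the four paths I read a range of 3.2 kcal/mol between the lowest and the highest value of the barrier in electronic energy above the separated molecules at ωB97M-V/def2-TZVP//B3LYP-D3(BJ)/def2-SVP in the gas phase in the series.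

The products next. In rising order of the reaction energy in electronic energy between the separate, relaxed molecules of the two sides at ωB97M-V/def2-TZVP//B3LYP-D3(BJ)/def2-SVP in the gas phase: the endo meta path, -34.6 kcal/mol, and the exo meta path, -34.6 kcal/mol, and the endo para path, -34.4 kcal/mol, and the exo para path, -34.4 kcal/mol, about the same.

Now the transition states themselves. Where on the path do they stand? The transition state is early in all four paths. How evenly do the two new bonds come on? In rising order of the synchronicity at the transition state: the endo meta path, 0.76, and the endo para path, 0.78, and the exo meta path, 0.78, about the same; the exo para path, 0.85. Which new bond has come further on each meta path? At the transition state of the endo meta path, C3-O1 is less advanced than C4-C8. Likewise, at the transition state of the exo meta path, C4-C8 is further along than C3-O1. The para connection next. C3-C8 is further along than C4-O1 at the transition state of the endo para path.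

One more pair of numbers for the two meta paths. The calculation also has a barrier on the endo meta path of 11.8 kcal/mol in electronic energy above the separated molecules at B3LYP-D3(BJ)/def2-SVP in the gas phase. Beside it stands a barrier on the exo meta path of 12.2 kcal/mol in electronic energy above the separated molecules at B3LYP-D3(BJ)/def2-SVP in the gas phase.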